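`C[C:1]#[N+:4][CH2-:2].COC(OC)/[CH:7]=[CH:6]\C`

Let us fix our eye on one position, the group on C7, and write up what we try there: dimethoxymethyl, dimethylcarbamoyl, (methoxycarbonyl)methyl, cyclobutyl, 1,3-dioxolan-2-yl and acetoxymethyl. Everything else stays the same across the six members. Here is one of them on the board, the dimethoxymethyl member: `C[C:1]#[N+:4][CH2-:2].COC(OC)/[CH:7]=[CH:6]\C>>COC(OC)[C@H:7]1[CH2:2][N:4]=[C:1](C)[C@H:6]1C`.

Let us read the left side together. One molecule, `[CH2-:2][N+:4]#[C:1]C`, is a short chain of three heavy atoms that bears a methyl group: C1 carries that methyl group and a triple bond to N4, N4 carries the formal positive charge, and C2, bonded to N4, is a methylene carbon with the formal negative charge. The other molecule, `C/[CH:6]=[CH:7]\C(OC)OC`, is an alkene: C6 carries a methyl group, C7 carries the group we vary, and a double bond joins the two. In all six members C1-C6 forms, C2-C7 forms, and C6-C7 drops to a single bond. The drawn product, `COC(OC)[C@H:7]1[CH2:2][N:4]=[C:1](C)[C@H:6]1C`, has a five-membered ring with one nitrogen and a carbon-nitrogen double bond, and no formal charge remains on it. The varied group stands directly on a reacting atom: C7 is the alkene carbon that bonds to C2, while C6, with its methyl group, bonds to C1.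

Now we sort the groups by what is bonded to C7. In two members it is a carbon bearing two oxygens: dimethoxymethyl has them as open methoxy groups, and 1,3-dioxolan-2-yl has them in a five-membered ring. In dimethylcarbamoyl a carbonyl carbon stands directly on C7, and that carbon also bears a nitrogen. In (methoxycarbonyl)methyl and acetoxymethyl a methylene carbon is bonded to C7. There the ester group is attached through its carbonyl carbon in the one and through an oxygen in the other. Cyclobutyl puts a carbon of a four-membered ring on C7, with neither oxygen nor nitrogen anywhere in the group.

Three things are open at this point. How high is the climb in each member? Does any other quantity change from member to member along with it? And how do the two new bonds share the work at the transition state?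

What follows is electronic energy at ωB97M-V/def2-TZVP on geometries from B3LYP-D3(BJ)/def2-SVP in the gas phase, with each barrier counted from the separated molecules, wherever nothing else is named. In rising order of the barrier in electronic energy above the separated molecules at ωB97M-V/def2-TZVP//B3LYP-D3(BJ)/def2-SVP in the gas phase: the dimethylcarbamoyl member, 1.8 kcal/mol; the 1,3-dioxolan-2-yl member, 5.1 kcal/mol, and the dimethoxymethyl member, 5.3 kcal/mol, about the same; the (methoxycarbonyl)methyl member, 6.9 kcal/mol, and the acetoxymethyl member, 7.5 kcal/mol, and the cyclobutyl member, 7.8 kcal/mol, about the same.

We go on to the geometry of the saddle point: how long are the two forming contacts? The optimised structures have 2.29 Å for C1-C6 and 2.72 Å for C2-C7 at the transition state of the dimethylcarbamoyl member, 2.38 Å for C1-C6 and 2.55 Å for C2-C7 at the transition state of the (methoxycarbonyl)methyl member and 2.39 Å for C1-C6 and 2.55 Å for C2-C7 at the transition state of the acetoxymethyl member. Beside them stand 2.43 Å for C1-C6 and 2.51 Å for C2-C7 at the transition state of the dimethoxymethyl member, 2.44 Å for C1-C6 and 2.53 Å for C2-C7 at the transition state of the 1,3-dioxolan-2-yl member and 2.41 Å for C1-C6 and 2.53 Å for C2-C7 at the transition state of the cyclobutyl member. Does the C1-C6 distance go along with the barrier?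

Among the six members, in five of the nine pairs that differ in both, the lower barrier in electronic energy above the separated molecules at ωB97M-V/def2-TZVP//B3LYP-D3(BJ)/def2-SVP in the gas phase goes with the shorter C1-C6 distance at the transition state, in the other four with the longer: the two do not go one way together; in two further pairs the barrier differs though that distance does not.

And the C2-C7 distance at the transition state?

Among the six members, in five of the seven pairs that differ in both, the lower barrier in electronic energy above the separated molecules at ωB97M-V/def2-TZVP//B3LYP-D3(BJ)/def2-SVP in the gas phase goes with the longer C2-C7 distance at the transition state, in the other two with the shorter: the two do not go one way together; in four further pairs the barrier differs though that distance does not.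

Now the reaction energies. Open methoxy groups on the carbon at C7 come with a reaction energy of -79.3 kcal/mol in electronic energy between the separate, relaxed molecules of the two sides at ωB97M-V/def2-TZVP//B3LYP-D3(BJ)/def2-SVP in the gas phase for the dimethoxymethyl member. With the two oxygens in a ring the calculation gives a reaction energy of -80.3 kcal/mol in electronic energy between the separate, relaxed molecules of the two sides at ωB97M-V/def2-TZVP//B3LYP-D3(BJ)/def2-SVP in the gas phase for the 1,3-dioxolan-2-yl member. The carbonyl carbon directly on C7 comes with a reaction energy of -78.0 kcal/mol in electronic energy between the separate, relaxed molecules of the two sides at ωB97M-V/def2-TZVP//B3LYP-D3(BJ)/def2-SVP in the gas phase for the dimethylcarbamoyl member. The ester group attached through its carbonyl carbon brings a reaction energy of -79.0 kcal/mol in electronic energy between the separate, relaxed molecules of the two sides at ωB97M-V/def2-TZVP//B3LYP-D3(BJ)/def2-SVP in the gas phase for the (methoxycarbonyl)methyl member. Attached through its oxygen, it brings a reaction energy of -78.1 kcal/mol in electronic energy between the separate, relaxed molecules of the two sides at ωB97M-V/def2-TZVP//B3LYP-D3(BJ)/def2-SVP in the gas phase for the acetoxymethyl member. For the four-membered ring there is a reaction energy of -77.6 kcal/mol in electronic energy between the separate, relaxed molecules of the two sides at ωB97M-V/def2-TZVP//B3LYP-D3(BJ)/def2-SVP in the gas phase for the cyclobutyl member. Does the reaction energy go along with the barrier here?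

Among the six members, in five of the seven pairs that differ in both, the lower barrier in electronic energy above the separated molecules at ωB97M-V/def2-TZVP//B3LYP-D3(BJ)/def2-SVP in the gas phase goes with the lower reaction energy between the separate, relaxed molecules of the two sides, in the other two with the higher: the two do not go one way together; in four further pairs the barrier differs though the reaction energy does not.

Now the two new bonds themselves. By bond order is meant the Wiberg bond order in the IAO basis, at B3LYP-D3(BJ)/def2-SVP. How evenly do they change at the saddle point? In rising order of the synchronicity at the transition state: the dimethylcarbamoyl member, 0.75; the 1,3-dioxolan-2-yl member, 0.96, and the (methoxycarbonyl)methyl member, 0.97, and the dimethoxymethyl member, 0.97, and the acetoxymethyl member, 0.98, and the cyclobutyl member, 0.99, about the same. Which of the two new bonds has come further in the group with the four-membered ring? At the transition state of the cyclobutyl member, C1-C6 and C2-C7 are about equally far along.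

Where on the path does the saddle point stand? The transition state is early in all six members. In figures, the two forming bonds have made 22% of their change in bond order on average at the transition state of the dimethylcarbamoyl member, and the two forming bonds have made 24% of their change in bond order on average at the transition state of the acetoxymethyl member.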